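Notes to self on the ring-opening of `O=[C:2]1[NH:3][C@H:6]2C[N:9]12`. The forecaster's first thought was that this should be a cycloreversion. That can be checked against the drawing. C2, N3, C6 and N9 make up a four-membered ring. The C6-N9 edge is shared with a three-membered ring, whose remaining member is the methylene carbon. C6-N9 breaks and N3-C2 breaks. The product is `[H]/[N:3]=[CH:6]\C[N:9]=[C:2]=O`: N3 and C6 end up as an imine, while N9, C2 and the oxygen end up as an isocyanate. The methylene carbon still links C6 to N9, so the product is one open chain and not two separate molecules.

Now the reasoning toward the guesses. The forecaster reasoned that C6-N9 is the bond shared by both rings and sits next to a nitrogen lone pair, so it should lengthen most easily. It reasoned that N3-C2 is amide-like and that the carbonyl oxygen would help its cleavage by taking up the electron shift toward the isocyanate. At the saddle point it expected C6-N9 to be the more stretched of the two, and it expected N3-C2 to stay at a partly bonded distance. For the barrier, the forecaster argued that opening both rings and the heteroatom-rich ring should bring the cost under that of an all-carbon four-membered ring. It also thought that two sigma bonds breaking in a single step should keep the barrier from being small. On the position of the saddle point, the forecaster judged that the transition state should lie roughly midway in geometry.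

On to the calculation, geometry before energy. The reacting atoms form a ring of four atoms at the transition state, and the path has a single stage. The starting geometry has C6-N9 at 1.49 Å at the reactant end of the path. The optimised saddle point has C6-N9 at 1.97 Å at the transition state. For this distance, the forecast of 2.15 Å for C6-N9 is 0.18 Å longer than the calculated value. The other breaking bond is the amide-like one, and the minimum has N3-C2 at 1.39 Å at the reactant end of the path. The same bond appears as N3-C2 at 1.76 Å at the transition state. The forecast of 1.85 Å for N3-C2 is 0.09 Å longer than the calculated value and counts as a hit.

Next question: how high is the climb? A convention to fix for later reading: unless something else is named, an energy here is an electronic energy at ωB97M-V/def2-TZVP on geometries from B3LYP-D3(BJ)/def2-SVP in the gas phase, and a barrier is counted from the minimum at the reactant end of the path. The computed path has a barrier in electronic energy above the minimum at the reactant end of the path at ωB97M-V/def2-TZVP//B3LYP-D3(BJ)/def2-SVP in the gas phase that comes to 34.0 kcal/mol. Regarding that height, the blind forecast of 24.0 kcal/mol for the barrier in electronic energy above the minimum at the reactant end of the path at ωB97M-V/def2-TZVP//B3LYP-D3(BJ)/def2-SVP in the gas phase lies 10.0 kcal/mol under the calculated value. For the overall balance the calculation gives a reaction energy in electronic energy between the minima at the two ends of the path at ωB97M-V/def2-TZVP//B3LYP-D3(BJ)/def2-SVP in the gas phase that comes to -25.2 kcal/mol.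

Then the electronic side of the saddle point. One definition is needed here: the charges are IAO charges and the bond orders are of Wiberg's kind, in the IAO basis, at B3LYP-D3(BJ)/def2-SVP. The two breaking bonds show up as C6-N9 with a bond order of 0.37 at the transition state and N3-C2 with a bond order of 0.53. The two bonds that become the imine and isocyanate double bonds show up as C6-N3 with a bond order of 1.26 and N9-C2 with a bond order of 1.37. In terms of progress, C6-N9 has made 61% of its change in bond order, and N3-C2 has made 53% of its change in bond order. The analysis also yields a synchronicity of 0.92 at the transition state. As a single figure to remember, on average the two breaking bonds stand at 57% of their change in bond order at the transition state. Where does that put the saddle point along the path? The blind forecast that the transition state would be central holds: this is a central transition state.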